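Note to self, one step, as drawn: `c1cc(ccc1F)-c1oc(COc2c[n:2]n(CCCC)c(=O)c2Cl)nn1.C[CH2:5][Br:3]>>c1(OCc2nnc(-c3ccc(F)cc3)o2)c[n+:2](n(c(c1Cl)=O)CCCC)[CH2:5]C.[Br-:3]`.

The forecaster thought of the two neutral partners as an ion pair in the making, and it reasoned that only the attraction between the departing bromide and the developing cation would ease the growing charge separation. The forecaster judged N2 a poor nucleophile, next to a nitrogen tied up in amide-like conjugation with the carbonyl. It reasoned that the chlorine and the oxadiazolylmethoxy substituent would withdraw further density. The forecaster reasoned that the butyl group beside N2 would add repulsion, and that the methyl on C5 would make rear attack dearer. It expected some relief from the large substrate, which could hold the departing bromide near the cationic region. The forecaster judged the barrier from the balance of these effects.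

The forecaster argued that charge separation would have to develop substantially before so weak a nucleophile could bind. It expected the carbon-bromine bond to be strongly stretched at the saddle point. It expected N2-C5 to be clearly longer there than a finished bond.

Now the calculation.

The step is a displacement of halide from an alkyl halide by a pyridine-type nitrogen.

On the left, N2 is a ring nitrogen of the substrate and C5 is the carbon of the bromoethane that bears Br3. On the right, N2 carries a formal positive charge and is bonded to C5, and Br3 stands alone as bromide.

The source of both geometries and energies is OrbMol v2 (a neural network potential).

Energies are gas-phase free energy (low modes treated after Grimme, 298 K, 1 atm), counted from the complex of the two partners, if nothing else is said.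

The calculation returns a 42.7 kcal/mol barrier. The path was followed from a single starting conformer.

The blind guess of 37.0 kcal/mol for the barrier proved 5.7 kcal/mol too low.

Next, the transition state itself. Bond orders (Wiberg) and charges are those of GFN2-xTB. The two changing bonds carry an N2-C5 bond order of 0.40 in the transition state and a C5-Br3 bond order of 0.44.

Take C5-Br3, the bond that is lost. The reactant side shows C5-Br3 measuring 1.95 Å at the path's start, and the saddle point has C5-Br3 of length 2.63 Å at the transition state. The guess of 2.60 Å for C5-Br3 came out 0.03 Å too short.

Now N2-C5, the new bond. The product side shows an N2-C5 distance of 1.50 Å at the path's end, and the saddle point has N2-C5 at 1.91 Å in the transition structure. The guess of 2.00 Å for N2-C5 came out 0.09 Å too long. The potential imitates ωB97M-V in def2-TZVPD.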